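A: The step as drawn: `O(C(=O)c1c[n:8]cc2[C@@H](C)[C@H](Cc12)O)C.c1cc(ccc1[CH2:5][Br:4])F>>c1c(c2C[C@@H]([C@@H](c2c[n+:8]1[CH2:5]c1ccc(F)cc1)C)O)C(OC)=O.[Br-:4]`. N8 sits in a six-membered ring, flanked by two ring carbons that each carry one hydrogen. The ester group stands on the ring carbon beside one of those two, and a five-membered ring with a hydroxyl group and a methyl group is fused to the six-membered ring. C5 is a methylene carbon that carries Br4 and the fluorophenyl ring.

B: Which bonds change?

A: N8-C5 forms and C5-Br4 breaks. In the product N8 bears a formal positive charge and Br4 is bromide.

A: What happens here is an SN2 attack on an alkyl halide by a pyridine-type nitrogen.

B: How high does the barrier lie, then? And is that one number, or does it depend on the kind of energy and on where the count begins?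

A: For the numbers, gas-phase electronic energy is meant, measured from the isolated molecules, except where stated. Both energies and geometries were obtained with a neural network potential named OrbMol v2. The calculation places this saddle point at a barrier of 23.2 kcal/mol above the separated molecules, in electronic energy. The path was traced from a single starting conformer.

B: That is the bare electronic energy. What about free energy?

A: On the scale of free energy (298 K and 1 atm, low modes after Grimme), the barrier counted from the separated molecules stands 14.2 kcal/mol higher than in electronic energy. The step then stands at a barrier of 37.4 kcal/mol above the separate molecules, in free energy.

B: What does the treatment of low modes do?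

A: Each vibration's entropy is taken between that of a simple oscillator and that of a free rotor, and the softer the vibration, the closer it lies to the rotor.

B: With two partners, where else can the count begin?

A: At the pair they form. The same saddle point carries a barrier of 29.8 kcal/mol above the complex of both partners, in electronic energy. The electronic barrier is 6.6 kcal/mol higher from the complex of the two partners than from the separate molecules. In free energy, the computation shows a barrier of 30.8 kcal/mol above the partners' complex, in free energy. The potential mimics ωB97M-V/def2-TZVPD.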